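Look first at what sits on the reacting atoms. In `COC(=O)[N-:5][N+:7](C)=[CH2:3]` the methylene carbon C3 hangs on the positively charged N7, which also bears a methyl group. Next to N7 stands the negatively charged N5, and N5 carries a methyl ester group through its carbonyl carbon. In `CO[CH:8]=[CH2:4]` the carbon C8 bears the methoxy group, and C4 is the bare methylene end. What has to happen? C3-C8 forms and N5-C4 forms, and you arrive at `COC(=O)[N:5]1[N:7](C)[CH2:3][C@H:8](OC)[CH2:4]1`, a ring of five atoms. The shape of the transition state is exo.

How high is the climb? The forecaster reasoned that the ester group spreads out the negative charge on N5, and that disturbing this should cost something on the way up. It thought the vinyl ether a good partner, but it judged that the methylene end of the dipole should be only weakly electrophilic. The barrier was therefore expected in the middle range for cycloadditions of this family. For the reaction energy, the forecaster argued that two double bonds would become single bonds while two new single bonds appear in an unstressed ring. It reasoned that the lost delocalisation of both partners should temper the gain.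

Now you need a convention, and here it is: unless something else is named, an energy here is an electronic energy at ωB97M-V/def2-TZVP on geometries from B3LYP-D3(BJ)/def2-SVP in the gas phase, and a barrier is counted from the separated molecules. For this saddle point the calculation finds a 12.6 kcal/mol barrier in electronic energy above the separated molecules at ωB97M-V/def2-TZVP//B3LYP-D3(BJ)/def2-SVP in the gas phase. The blind forecast of 14.0 kcal/mol for the barrier in electronic energy above the separated molecules at ωB97M-V/def2-TZVP//B3LYP-D3(BJ)/def2-SVP in the gas phase was 1.4 kcal/mol too high, which counts as a hit. Turning to the energy between the two sides, the blind forecast of -35.0 kcal/mol for the reaction energy in electronic energy between the separate, relaxed molecules of the two sides at ωB97M-V/def2-TZVP//B3LYP-D3(BJ)/def2-SVP in the gas phase was 13.6 kcal/mol too high.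

Is that the only barrier you can quote? Walk through the kinds of energy with me. With vibrations at their lowest level included, you have a 13.9 kcal/mol barrier in electronic energy with zero-point energy above the separated molecules at ωB97M-V/def2-TZVP//B3LYP-D3(BJ)/def2-SVP in the gas phase. Next in line is a 13.3 kcal/mol barrier in enthalpy above the separated molecules at ωB97M-V/def2-TZVP//B3LYP-D3(BJ)/def2-SVP in the gas phase. Then the free energy: going from electronic energy to free energy (harmonic, 1 atm) at B3LYP-D3(BJ)/def2-SVP in the gas phase raises the barrier, counted from the separated molecules, by 14.1 kcal/mol. That leaves you with a 26.8 kcal/mol barrier in free energy (harmonic, 1 atm) above the separated molecules at ωB97M-V/def2-TZVP//B3LYP-D3(BJ)/def2-SVP in the gas phase. Treat the low modes differently and you read a 27.1 kcal/mol barrier in free energy (low modes after Grimme, 1 atm) above the separated molecules at ωB97M-V/def2-TZVP//B3LYP-D3(BJ)/def2-SVP in the gas phase.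

What about the standard state? For a dissolved species the standard state of a free energy is a concentration of one mole per litre, where the gas convention fixes a pressure. On that footing the same saddle point stands at a 24.9 kcal/mol barrier in free energy (harmonic, 1 M) above the separated molecules at ωB97M-V/def2-TZVP//B3LYP-D3(BJ)/def2-SVP in the gas phase.

Finally, keep the geometries and change the level: on the geometries optimised at B3LYP-D3(BJ)/def2-SVP, the saddle point's and those of the minima on both sides, the barrier in electronic energy above the separated molecules in the gas phase comes to 7.0 kcal/mol at B3LYP-D3(BJ)/def2-SVP, 14.7 kcal/mol at B3LYP/6-31G(d), 11.0 kcal/mol at M06-2X/6-311+G(d,p), 5.6 kcal/mol at PBE0-D3(BJ)/def2-SVP and 12.6 kcal/mol at ωB97M-V/def2-TZVP.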